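`Br[c:6]1o[cH:3][cH:8][cH:1]1.C/[CH:7]=[CH:4]/C#N>>C[C@@H:7]1[C@:6]2(Br)O[C@@H:3]([CH:8]=[CH:1]2)[C@H:4]1C#N`

`CO[c:6]1o[cH:3][cH:8][cH:1]1.C/[CH:7]=[CH:4]/C#N>>CO[C@:6]12O[C@H:3]([CH:8]=[CH:1]1)[C@H:4](C#N)[C@H:7]2C`

Read from left to right, both reactions drawn here are of one class: each is a Diels-Alder reaction.

The single change between the two structures sits on C6: the bromo member carries a bromine atom there, the methoxy member a methoxy group. Each diene is a furan, a five-membered ring of one oxygen and four carbons. C6 and C3 are the two ring carbons bonded to the oxygen, and C1 and C8 complete the ring, with C6-C1 and C8-C3 drawn as double bonds. The dienophile is the same nitrile in both members: an alkene, C7-C4, with a methyl group on C7 and a cyano group on C4. Bond changes, same for both members: C6-C7 forms and C3-C4 forms; no bond breaks outright. C6-C1 drops to a single bond, C8-C3 drops to a single bond, C7-C4 drops to a single bond, and C1-C8 rises to a double bond. The varied group stands directly on a reacting atom: C6 gains a bond to C7. Products: oxygen-bridged bicycles. A six-membered carbon ring, C6, C7, C4, C3, C8, C1, has the oxygen as a bridge between C6 and C3, and C6 keeps its bromine atom or methoxy group at the bridgehead.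

The zero of both barriers is the separated molecules; each structure is the one optimised at B3LYP-D3(BJ)/def2-SVP, whatever the level of its energy; the kind of energy and the medium stay the same throughout: electronic energy, in the gas phase; which barrier is the lower is said only for gaps over 1.0 kcal/mol.

At B3LYP-D3(BJ)/def2-SVP the barrier is 18.1 kcal/mol for the bromo member and 18.7 kcal/mol for the methoxy member; the gap, 0.6 kcal/mol, is too close to call.

The bromo member's barrier stands at 21.9 kcal/mol and the methoxy member's at 23.1 kcal/mol at B3LYP-D3(BJ)/def2-TZVP, a gap of 1.2 kcal/mol with the bromo member as the lower.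

From B3LYP-D3(BJ)/def2-SVP to B3LYP-D3(BJ)/def2-TZVP the bromo member's barrier moves by +3.8 kcal/mol and the methoxy member's by +4.4 kcal/mol; the gap between the two, counted as the methoxy member's barrier less the bromo member's, changes from +0.6 kcal/mol to +1.2 kcal/mol, by 0.6 kcal/mol.

Among 3,505 counted pairs that 3,749 reactions of the class form, 4.1 kcal/mol is the median size of a barrier's move and 0.3 kcal/mol that of a gap's; eight of ten gaps move by 0.7 kcal/mol or less; of the 2,051 pairs whose gap is called at B3LYP-D3(BJ)/def2-SVP, the order at B3LYP-D3(BJ)/def2-TZVP is the same in 1,809, the reverse in 2 and too close to call in 240; the count takes in this pair too.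

For a further pair of this class, the gap at B3LYP-D3(BJ)/def2-SVP stands for the gap at B3LYP-D3(BJ)/def2-TZVP, give or take 0.7 kcal/mol in eight cases of ten; a single barrier is another matter: its median move, 4.1 kcal/mol, is at least twice the gap's, 0.3 kcal/mol; what is counted is what the change of level does to a pair's gap, not the error of either level.

This pair's gap moves by 0.6 kcal/mol, within the allowance of 0.7 kcal/mol; the order of the two is too close to call at B3LYP-D3(BJ)/def2-SVP and called at B3LYP-D3(BJ)/def2-TZVP, with the bromo member the lower.

How often such an estimate holds was counted on some computed cases of the class; for further cases it may hold less often.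

Each member's transition state is the endo one; the exo paths are not compared here.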